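The forecaster could see the drawn structures, the list of bonds that change and what was asked. It could see no energy, no length and no charge from the calculation. The reactant is `[CH:2]#[C:4][C@@H:3]([O:9][S:8]C)c1ccc(F)cc1` and the product is `C[S@@:8](=[O:9])[CH:2]=[C:4]=[CH:3]c1ccc(F)cc1`. In the reactant, S8 carries a methyl group and is joined to O9. O9 sits on C3, which also bears the para-fluorophenyl ring and C4, and C4 is triple-bonded to the terminal carbon C2.

As drawn, from left to right, this step is a [2,3]-sigmatropic rearrangement of a propargylic sulfenate to an allenyl sulfoxide.

What must change? C3-O9 breaks and C2-S8 forms. C4-C3 rises to a double bond, and so does O9-S8. C2-C4, a triple bond as drawn in the reactant, is a double bond as drawn in the product. At the transition state the reacting atoms S8, O9, C3, C4 and C2 form a ring of five atoms.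

What would someone expect from these structures alone? In the forecaster's view a weak oxygen-sulfur linkage would become a strongly polarized sulfoxide, and that gain would outweigh the cost of the allene. It reasoned that the driving force would be large. The forecaster argued that a strongly exothermic step should place its saddle point toward the reactant. It concluded that the transition state would be early. The forecaster pictured C3-O9 as only somewhat stretched and C2-S8 as still long and partly formed. The forecaster thought that the aryl ring on C3 would spread out cationic and radical character as C3-O9 lengthened, and that this would lower the barrier. The forecaster expected shifts of this sort to run readily near room temperature, and it inferred its barrier from that.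

How long is the breaking bond at the saddle point? The path opens with C3-O9 measuring 1.45 Å at the reactant end of the path. The optimised saddle point, which has a single imaginary frequency of 231i cm-1, comes next in the story. Its geometry has C3-O9 measuring 1.94 Å at the transition state. The forecast of 1.95 Å for C3-O9 is 0.01 Å longer than the calculated value and counts as a hit.

And the forming bond? The calculation places C2-S8 measuring 1.85 Å at the product end of the path. The saddle point has C2-S8 measuring 2.55 Å at the transition state. The forecast of 2.40 Å for C2-S8 is 0.15 Å shorter than the calculated value and counts as a hit.

The next question concerns the bonding itself. Charges are IAO charges and bond orders are Wiberg bond orders in the IAO basis, at B3LYP-D3(BJ)/def2-SVP. The saddle point carries a C2-S8 bond order of 0.26 at the transition state and a C3-O9 bond order of 0.44. The remaining three bonds of the ring show a C4-C3 bond order of 1.31, an O9-S8 bond order of 1.13 and a C2-C4 bond order of 2.52.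

How far has each bond come? C2-S8 has made 32% of its change in bond order, and C3-O9 has made 52% of its change in bond order. At the transition state, C3-O9 is further along than C2-S8. Along the path the bonds change in one stage. On average the two forming and breaking bonds stand at 42% of their change in bond order at the transition state. The blind forecast that the transition state would be early does not hold: the saddle point is central.

What happens to the charges on the sulfur and oxygen atoms? For sulfur the path runs from 0.33 e on S8 at the reactant end of the path to 0.61 e on S8 at the transition state. For oxygen it runs from -0.50 e on O9 at the reactant end of the path to -0.65 e on O9 at the transition state.

That leaves the energy of the step. Energies are given in electronic energy at PBE0-D3(BJ)/def2-SVP//B3LYP-D3(BJ)/def2-SVP in the gas phase, unless something else is named, and a barrier is counted from the reactant at its lowest located minimum. Between the two sides the calculation finds a reaction energy in electronic energy between the separate, relaxed molecules of the two sides at PBE0-D3(BJ)/def2-SVP//B3LYP-D3(BJ)/def2-SVP in the gas phase that comes to 0.2 kcal/mol. The climb to the saddle point comes out as a barrier in electronic energy above the reactant at its lowest located minimum at PBE0-D3(BJ)/def2-SVP//B3LYP-D3(BJ)/def2-SVP in the gas phase that comes to 20.2 kcal/mol. The blind forecast of 17.0 kcal/mol for the barrier in electronic energy above the reactant at its lowest located minimum at PBE0-D3(BJ)/def2-SVP//B3LYP-D3(BJ)/def2-SVP in the gas phase lies 3.2 kcal/mol under the calculated value. The def2-SVP basis is too small for the bonds of oxidised sulfur. With the geometries unchanged, a better level, ωB97M-V/def2-TZVP, gives this step a reaction energy of -5.1 kcal/mol. In electronic energy the step is therefore downhill, not uphill.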